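Which bonds have to be made and broken in `CC(=O)N[c:1]1o[cH:3][cH:2][cH:4]1.FC(F)C[CH:8]=[O:7]>>CC(=O)N[C@:1]12O[C@H:3]([CH:2]=[CH:4]1)[O:7][C@H:8]2CC(F)F`? Two bonds form, C1-C8 and C3-O7. C8-O7 is the carbonyl of the aldehyde, and it drops to a single bond. Now look at the five-membered ring, where C1 carries the acetylated nitrogen. C1-C4 and C2-C3 each drop to a single bond, and C4-C2 rises to a double bond. What do you have at the end? An oxygen-bridged bicycle, with the old ring oxygen and O7 both on C3, and with C1 still carrying its nitrogen.

The step drawn here, read from left to right, is a hetero-Diels-Alder reaction of a diene with a heterodienophile. At the saddle point the reacting atoms form a ring of six atoms, and the transition state is exo. The saddle point and the minima on both sides were optimised at B3LYP-D3(BJ)/def2-SVP. Every other level you meet today is a single point on those same geometries. Here is the open question: how high is the barrier at each level, and how far apart do the levels lie? What follows is electronic energy at B3LYP-D3(BJ)/def2-SVP in the gas phase, with each barrier counted from the separated molecules, wherever nothing else is named.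

We go through the shifts before the barriers themselves, one name after another. With B3LYP-D3(BJ)/def2-SVP as the reference, B3LYP/6-31G(d)//B3LYP-D3(BJ)/def2-SVP gives a barrier, counted from the separated molecules, that is 6.9 kcal/mol higher, in electronic energy in the gas phase. Next in line, with B3LYP-D3(BJ)/def2-SVP as the reference, B3LYP/def2-SVP//B3LYP-D3(BJ)/def2-SVP gives a barrier, counted from the separated molecules, that is 8.5 kcal/mol higher, in electronic energy in the gas phase. Now a new name: with B3LYP-D3(BJ)/def2-SVP as the reference, M06-2X/6-31G(d)//B3LYP-D3(BJ)/def2-SVP moves the barrier, counted from the separated molecules, by no more than 0.7 kcal/mol, in electronic energy in the gas phase: the two values count as about the same. Same name, next basis set: with B3LYP-D3(BJ)/def2-SVP as the reference, M06-2X/def2-TZVP//B3LYP-D3(BJ)/def2-SVP gives a barrier, counted from the separated molecules, that is 5.0 kcal/mol higher, in electronic energy in the gas phase. And for the last name on our list, with B3LYP-D3(BJ)/def2-SVP as the reference, ωB97X-D/def2-SVP//B3LYP-D3(BJ)/def2-SVP gives a barrier, counted from the separated molecules, that is 1.5 kcal/mol higher, in electronic energy in the gas phase.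

Now the barriers themselves, in the same order. Where do you start? With the geometry's own level, which gives a barrier of 18.8 kcal/mol in electronic energy above the separated molecules at B3LYP-D3(BJ)/def2-SVP in the gas phase. For the next level on the list, the calculation arrives at a barrier of 25.7 kcal/mol in electronic energy above the separated molecules at B3LYP/6-31G(d)//B3LYP-D3(BJ)/def2-SVP in the gas phase. Change the basis set and you have a barrier of 27.3 kcal/mol in electronic energy above the separated molecules at B3LYP/def2-SVP//B3LYP-D3(BJ)/def2-SVP in the gas phase. The new name brings a barrier of 18.1 kcal/mol in electronic energy above the separated molecules at M06-2X/6-31G(d)//B3LYP-D3(BJ)/def2-SVP in the gas phase. Its second basis set brings a barrier of 23.8 kcal/mol in electronic energy above the separated molecules at M06-2X/def2-TZVP//B3LYP-D3(BJ)/def2-SVP in the gas phase. The last name on the list comes with a barrier of 20.3 kcal/mol in electronic energy above the separated molecules at ωB97X-D/def2-SVP//B3LYP-D3(BJ)/def2-SVP in the gas phase.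

Now leave the saddle point aside and take the two ends of the path: where does the product side lie against the reactants? In the same order, you begin with a reaction energy of 1.3 kcal/mol in electronic energy between the separate, relaxed molecules of the two sides at B3LYP-D3(BJ)/def2-SVP in the gas phase. Next stands a reaction energy of 7.5 kcal/mol in electronic energy between the separate, relaxed molecules of the two sides at B3LYP/6-31G(d)//B3LYP-D3(BJ)/def2-SVP in the gas phase. Then comes a reaction energy of 9.8 kcal/mol in electronic energy between the separate, relaxed molecules of the two sides at B3LYP/def2-SVP//B3LYP-D3(BJ)/def2-SVP in the gas phase. The new name gives a reaction energy of -6.2 kcal/mol in electronic energy between the separate, relaxed molecules of the two sides at M06-2X/6-31G(d)//B3LYP-D3(BJ)/def2-SVP in the gas phase. Its second basis set gives a reaction energy of 0.5 kcal/mol in electronic energy between the separate, relaxed molecules of the two sides at M06-2X/def2-TZVP//B3LYP-D3(BJ)/def2-SVP in the gas phase. You end on a reaction energy of -2.9 kcal/mol in electronic energy between the separate, relaxed molecules of the two sides at ωB97X-D/def2-SVP//B3LYP-D3(BJ)/def2-SVP in the gas phase.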